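Question: for the anti elimination `[N-:1]=[N+:5]=[N-:4].C[CH:9](C)[CH2:7][Br:3]>>[NH:1]=[N+:5]=[N-:4].C[C:9](C)=[CH2:7].[Br-:3]`, what did a forecast made from the structures alone commit to, and what does the calculation return for each item?

The forecaster could see the two drawn reactants, the three products, the list of changing bonds, the anti arrangement and the method and medium. It could see no energy, no length and no bond order. The drawn structures say this much: partner A is `[N-:1]=[N+:5]=[N-:4]`, which bears N1, N4 and N5, and partner B is `C[CH:9](C)[CH2:7][Br:3]`, which bears H9, Br3, C7 and C9. The hydrogen H9 sits on C9, which carries two methyl groups, and Br3 sits on the neighbouring methylene carbon C7. N1-H9 forms, H9-C9 breaks and C7-Br3 breaks. The products are `[N-]=[N+]=N`, `C=C(C)C` and `[Br-]`.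

The forecaster reasoned that the anion is a weak base and a poor acceptor for a hydrogen on carbon. It reasoned that a leaving group on a primary carbon favours elimination only weakly, so the barrier should be high. The forecaster argued that the free anion is well solvated in the polar medium, which would raise the barrier further. For the geometry, the forecaster expected the hydrogen transfer to be past its midpoint at the saddle point, with H9-C9 clearly stretched. It reasoned that departure of bromide would have to be under way before the alkene forms, so C7-Br3 should be stretched too. From both stretches the forecaster concluded that the transition state would be late.

Now the calculation, geometry to begin with. The optimised saddle point is anti, showing an angle H9-C9-C7-Br3 of 179° at the transition state and an angle N1-H9-C9 of 165° at the transition state. It is a true saddle point with a single imaginary frequency of 776i cm-1. The bond from carbon to hydrogen starts with H9-C9 measuring 1.11 Å at the reactant end of the path, and the saddle point has H9-C9 measuring 1.29 Å at the transition state. On this length, the forecast of 1.40 Å for H9-C9 is 0.11 Å longer than the calculated value and counts as a hit. The hydrogen is still some way from nitrogen, with N1-H9 measuring 1.47 Å. The bond to the leaving group starts with C7-Br3 measuring 2.00 Å at the reactant end of the path, and the computed structure has C7-Br3 measuring 2.64 Å at the transition state. The forecast of 2.45 Å for C7-Br3 is 0.19 Å shorter than the calculated value.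

The energy comes next, and its convention has to be fixed: barriers are counted from the separated molecules; the geometries were optimised in that medium too; unless something else is named they are given in enthalpy, in a conductor-like polarizable continuum model of acetonitrile, at ωB97M-V/def2-TZVP//B3LYP-D3(BJ)/ma-def2-SVP (with p functions on hydrogen). The climb to the saddle point comes out as a barrier in enthalpy above the separated molecules at ωB97M-V/def2-TZVP//B3LYP-D3(BJ)/ma-def2-SVP (with p functions on hydrogen) in a conductor-like polarizable continuum model of acetonitrile that comes to 20.0 kcal/mol. Set beside this number, the blind forecast of 29.0 kcal/mol for the barrier in enthalpy above the separated molecules at ωB97M-V/def2-TZVP//B3LYP-D3(BJ)/ma-def2-SVP (with p functions on hydrogen) in a conductor-like polarizable continuum model of acetonitrile lies 9.0 kcal/mol over the calculated value. The step as a whole has a reaction energy in enthalpy between the separate, relaxed molecules of the two sides at ωB97M-V/def2-TZVP//B3LYP-D3(BJ)/ma-def2-SVP (with p functions on hydrogen) in a conductor-like polarizable continuum model of acetonitrile that comes to -9.3 kcal/mol.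

What remains is where the saddle point lies between the two ends. A word on the quantities used: the bond orders are of Wiberg's kind, in the IAO basis and the charges are IAO charges, at B3LYP-D3(BJ)/ma-def2-SVP (with p functions on hydrogen). Bond by bond, N1-H9 has covered 37% of the way to its product bond order at the transition state, H9-C9 has covered 47% of the way to its product bond order and C7-Br3 has covered 65% of the way to its product bond order. These bond orders put the hydrogen transfer short of its midpoint, not past it as the forecaster expected. Over all of them, the three forming and breaking bonds have made 49% of their change in bond order on average. Regarding the position along the path, the blind forecast that the transition state would be late does not hold: the saddle point is central.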